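`F/[CH:6]=[CH:9]/[CH2:3][B:4](Cl)Cl>>F[C@H:6]([CH:9]=[CH2:3])[B:4](Cl)Cl`

`C[Si](C)(C)/[CH:6]=[CH:9]/[CH2:3][B:4](Cl)Cl>>C[Si](C)(C)[C@H:6]([CH:9]=[CH2:3])[B:4](Cl)Cl`

The two reactions drawn here belong to one class: read from left to right, each is a 1,3-borotropic shift of an allylboron compound.

In the fluoro member and the trimethylsilyl member alike, the reacting frame is a chain of three carbon atoms, C3, C9 and C6, with the boron atom B4 on the end carbon C3. In each reactant, B4 carries two chlorine atoms and is bonded to the methylene carbon C3. C3 is joined by a single bond to C9, and C9 by a double bond to C6. C9 and C6 each bear one hydrogen. Both reactions make the same changes as drawn: the B4-C6 bond forms and the B4-C3 bond breaks. Within the chain, C3-C9 rises to a double bond and C9-C6 drops to a single bond. The one group that is changed sits on C6, an atom that gains a bond to boron, at the other end of the chain from B4 in the reactant. The fluoro member has a fluorine atom there; the trimethylsilyl member has a silicon atom bearing three methyl groups, attached to C6 through silicon. Each product has a vinyl group made of C9 and C3, and C6 is a stereocentre bearing hydrogen, the changed group, B4 and C9.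

The zero of both barriers is the reactant at its lowest located minimum; two barriers that lie 1.0 kcal/mol or less apart count as too close to call; no structure is optimised anew in the solvent model: the geometries are the gas-phase ones; electronic energy and the level B3LYP-D3(BJ)/def2-SVP hold for every barrier here.

In the gas phase, the fluoro member has a barrier of 29.5 kcal/mol and the trimethylsilyl member one of 21.2 kcal/mol: the trimethylsilyl member has the lower one, by 8.3 kcal/mol.

For the fluoro member the barrier in a conductor-like polarizable continuum model of acetonitrile is 26.2 kcal/mol, for the trimethylsilyl member it is 18.4 kcal/mol; the trimethylsilyl member's is the lower by 7.8 kcal/mol.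

The fluoro member's barrier moves by -3.3 kcal/mol from the gas phase to the conductor-like model of acetonitrile, the trimethylsilyl member's by -2.8 kcal/mol; the gap between the two, counted as the trimethylsilyl member's barrier less the fluoro member's, changes from -8.3 kcal/mol to -7.8 kcal/mol, by 0.5 kcal/mol.

Taking the counted pairs of the class together, 90 pairs of 91 reactions, barriers move by 0.5 kcal/mol in the median, gaps by 0.2 kcal/mol, each taken without its sign; in eight of ten pairs the gap moves by 0.4 kcal/mol at most; 56 of the pairs have a gap that is called in the gas phase: in the conductor-like model of acetonitrile the order is kept in 54 of these, turned round in none and too close to call in 2; the count holds this pair too.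

Where a further pair of the class comes in, the gap in the conductor-like model of acetonitrile is usually found within 0.4 kcal/mol of the gap in the gas phase; a barrier by itself moves by 0.5 kcal/mol in the median, at least twice as far as a gap (0.2 kcal/mol); how true the continuum model is lies outside these numbers.

This pair's gap moves by 0.5 kcal/mol, beyond the 0.4 kcal/mol that eight of ten keep; and the order stands: the lower barrier is the trimethylsilyl member's in the gas phase and in the conductor-like model of acetonitrile.

How often such an estimate holds was counted on some computed cases of the class; for further cases it may hold less often.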